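The question: how high is the barrier of this step, and how far does that number differ from level to level on one set of structures?

Read off the structures in `O=[C:3]1[CH:9]=[C:2](c2ccccn2)[C@@H:7]1Cl>>O=[C:3]=[CH:9]/[C:2](c1ccccn1)=[CH:7]\Cl`, C3, C9, C2 and C7 make up a four-membered ring on the left. C3 carries the carbonyl oxygen. C9 carries one hydrogen and has a double bond to C2. C2 carries a pyridine ring, joined through the ring carbon next to the nitrogen. C7 carries chlorine and one hydrogen and is bonded to both C2 and C3.

The step drawn here, read from left to right, is an electrocyclic ring opening of a cyclobutenone to a vinylketene.

Comparing the two sides, C3-C7 breaks, C3-C9 rises to a double bond, C2-C7 rises to a double bond, and C9-C2 drops to a single bond. The saddle point and the minima on both sides were optimised at B3LYP-D3(BJ)/def2-SVP, and every other level is a single point on those structures. What barrier does the geometry's own level give? What do the five other levels give? What are the reaction energies? And what shift does each level carry against the geometry's own level?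

Barriers are counted from the reactant at its lowest located minimum; unless something else is named they are given in electronic energy, in the gas phase, at B3LYP-D3(BJ)/def2-SVP. For this step the calculation finds a 33.5 kcal/mol barrier in electronic energy above the reactant at its lowest located minimum at B3LYP-D3(BJ)/def2-SVP in the gas phase. The first single point on these structures yields a 34.1 kcal/mol barrier in electronic energy above the reactant at its lowest located minimum at B3LYP/6-31G(d)//B3LYP-D3(BJ)/def2-SVP in the gas phase. A second single point returns a 31.9 kcal/mol barrier in electronic energy above the reactant at its lowest located minimum at B3LYP-D3(BJ)/def2-TZVP//B3LYP-D3(BJ)/def2-SVP in the gas phase. The third comes to a 36.2 kcal/mol barrier in electronic energy above the reactant at its lowest located minimum at PBE0-D3(BJ)/def2-SVP//B3LYP-D3(BJ)/def2-SVP in the gas phase. The fourth gives a 36.9 kcal/mol barrier in electronic energy above the reactant at its lowest located minimum at M06-2X/6-31G(d)//B3LYP-D3(BJ)/def2-SVP in the gas phase. Last, the fifth single point has a 35.9 kcal/mol barrier in electronic energy above the reactant at its lowest located minimum at M06-2X/6-311+G(d,p)//B3LYP-D3(BJ)/def2-SVP in the gas phase.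

Now the two ends of the step. Between the ring and the open chain, the calculation has a reaction energy in electronic energy between the separate, relaxed molecules of the two sides at B3LYP-D3(BJ)/def2-SVP in the gas phase that comes to -3.9 kcal/mol. The single points take the same order, beginning with a reaction energy in electronic energy between the separate, relaxed molecules of the two sides at B3LYP/6-31G(d)//B3LYP-D3(BJ)/def2-SVP in the gas phase that comes to 0.1 kcal/mol. The second brings a reaction energy in electronic energy between the separate, relaxed molecules of the two sides at B3LYP-D3(BJ)/def2-TZVP//B3LYP-D3(BJ)/def2-SVP in the gas phase that comes to -4.3 kcal/mol. The third brings a reaction energy in electronic energy between the separate, relaxed molecules of the two sides at PBE0-D3(BJ)/def2-SVP//B3LYP-D3(BJ)/def2-SVP in the gas phase that comes to 0.1 kcal/mol. For the fourth there is a reaction energy in electronic energy between the separate, relaxed molecules of the two sides at M06-2X/6-31G(d)//B3LYP-D3(BJ)/def2-SVP in the gas phase that comes to 0.3 kcal/mol. The fifth closes the series with a reaction energy in electronic energy between the separate, relaxed molecules of the two sides at M06-2X/6-311+G(d,p)//B3LYP-D3(BJ)/def2-SVP in the gas phase that comes to -1.0 kcal/mol.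

That leaves the shifts of the barrier, level by level, in the same order. To begin, set against B3LYP-D3(BJ)/def2-SVP, B3LYP/6-31G(d)//B3LYP-D3(BJ)/def2-SVP moves the barrier, counted from the reactant at its lowest located minimum, by 0.6 kcal/mol, which counts as about the same, both in electronic energy in the gas phase. Next, set against B3LYP-D3(BJ)/def2-SVP, B3LYP-D3(BJ)/def2-TZVP//B3LYP-D3(BJ)/def2-SVP lowers the barrier, counted from the reactant at its lowest located minimum, by 1.7 kcal/mol, both in electronic energy in the gas phase. Third in the series, set against B3LYP-D3(BJ)/def2-SVP, PBE0-D3(BJ)/def2-SVP//B3LYP-D3(BJ)/def2-SVP raises the barrier, counted from the reactant at its lowest located minimum, by 2.7 kcal/mol, both in electronic energy in the gas phase. Fourth, set against B3LYP-D3(BJ)/def2-SVP, M06-2X/6-31G(d)//B3LYP-D3(BJ)/def2-SVP raises the barrier, counted from the reactant at its lowest located minimum, by 3.4 kcal/mol, both in electronic energy in the gas phase. Finally, set against B3LYP-D3(BJ)/def2-SVP, M06-2X/6-311+G(d,p)//B3LYP-D3(BJ)/def2-SVP raises the barrier, counted from the reactant at its lowest located minimum, by 2.3 kcal/mol, both in electronic energy in the gas phase.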